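Which bonds have to be made and broken in `CC[S:3][O:7][CH2:2][C:5]#[C:9]c1ccc(OC)cc1>>CC[S@:3](=[O:7])[C:9](c1ccc(OC)cc1)=[C:5]=[CH2:2]`? C9-S3 has to form, and C2-O7 has to break.

The step drawn here, read from left to right, is a [2,3]-sigmatropic rearrangement of a propargylic sulfenate to an allenyl sulfoxide.

What does the reactant hold at these atoms? S3 is a divalent sulfur that bears an ethyl group and O7. O7 links S3 to the methylene carbon C2. C2 is attached to C5, and C5 is joined by a triple bond to C9, which bears a para-methoxyphenyl group.

What lies between the two ends of the bond that forms? Three atoms lie between S3 and C9 along the chain: O7, C2 and C5. At the saddle point the reacting atoms form a ring of five atoms.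

What is new in the product? C9-S3 is the new bond, and O7-S3 rises to a double bond, so S3 now bears O7, C9 and the ethyl group as a sulfoxide sulfur, drawn with a defined configuration. O7 is now bound to S3 alone. C5-C2 rises to a double bond, and C9-C5 is a double bond in place of the triple bond of the reactant. C9, C5 and C2 thus form an allene: C9 now bears S3 and the aryl ring, and C2 is a terminal methylene end.

Geometries from B3LYP-D3(BJ)/def2-SVP; on them electronic energies in the gas phase, barriers from the reactant at its lowest located minimum. From M06-2X/def2-TZVP to ωB97M-V/def2-TZVP this step's barrier goes from 25.8 kcal/mol to 23.9 kcal/mol: by -1.9 kcal/mol. The median move among 138 steps of its class computed alike is -1.9 kcal/mol; eight of ten are found in the span from -2.5 kcal/mol to -1.2 kcal/mol: this step lies inside that span. The barrier at ωB97M-V/def2-TZVP of a next step computed alike is estimated by its barrier at M06-2X/def2-TZVP with the class's median added, give or take 0.7 kcal/mol: of the steps counted, eight of ten or more bear that out. Taken as it is, this step's barrier at M06-2X/def2-TZVP misses the one at ωB97M-V/def2-TZVP by 1.9 kcal/mol; counting the median in, the sum is 23.9 kcal/mol, the distance 0.0 kcal/mol: within the allowance. This step is not among the 138 steps counted.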